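`Clc1ccc([N+:5]([CH-:2][CH:7]=[CH2:6])=[CH2:9])cc1`

One position varies in this series: the group on N5. Nine groups are tried there: 4-chlorophenyl, 4-nitrophenyl, 4-bromophenyl, 4-(methoxycarbonyl)phenyl, 4-acetylphenyl, 4-cyanophenyl, 4-methoxyphenyl, phenyl and trifluoromethyl. What does that group sit on, and what happens next to it? The 4-chlorophenyl member, drawn with its labels, is `Clc1ccc([N+:5]([CH-:2][CH:7]=[CH2:6])=[CH2:9])cc1>>Clc1ccc([N:5]2[CH:2]=[CH:7][CH2:6][CH2:9]2)cc1`.

Which bonds change in every member? The reactant has an open chain of five atoms, C9, N5, C2, C7 and C6, with N5 carrying a formal positive charge and C2 a formal negative one. One bond forms, C9-C6, joining the two ends of that chain. In the same step C2-C7 rises to a double bond, N5-C9 drops to a single bond and C7-C6 drops to a single bond. The product as drawn has a ring of five atoms, one nitrogen and four carbons, and it carries no formal charges. These labels mean the same thing in all nine members.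

Where does the variation sit relative to those atoms? The group stands on N5 itself, one of the atoms of the chain. Eight of the groups reach N5 through a carbon of a six-membered ring. Seven of these rings carry a further group at the carbon opposite the one bound to N5. In 4-chlorophenyl and 4-bromophenyl that group is a single halogen atom. In 4-(methoxycarbonyl)phenyl and 4-acetylphenyl it attaches through a carbon doubly bonded to oxygen. In 4-cyanophenyl a carbon triply bonded to nitrogen stands there, in 4-nitrophenyl a nitrogen bearing two oxygens, and in 4-methoxyphenyl an oxygen bearing a methyl group. Phenyl has a hydrogen at that carbon. The ninth group has no ring at all: the trifluoromethyl member, `[CH2:6]=[CH:7][CH-:2][N+:5](=[CH2:9])C(F)(F)F`, puts a carbon with three fluorines directly on N5.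

Three questions are open. How much energy separates the two ends of the path in each member? How high is each barrier, and does it go along with that energy? How far has the new bond come at the transition state?

What follows is electronic energy at ωB97M-V/def2-TZVP on geometries from B3LYP-D3(BJ)/def2-SVP in the gas phase wherever nothing else is named, with each barrier counted from the minimum at the reactant end of the path.

Start with the energy between the two ends of the path. For the structure drawn above, the calculation arrives at a reaction energy of -48.3 kcal/mol in electronic energy between the minima at the two ends of the path at ωB97M-V/def2-TZVP//B3LYP-D3(BJ)/def2-SVP in the gas phase for the 4-chlorophenyl member. A nitrogen at the far carbon of the ring in place of the chlorine brings a reaction energy of -52.2 kcal/mol in electronic energy between the minima at the two ends of the path at ωB97M-V/def2-TZVP//B3LYP-D3(BJ)/def2-SVP in the gas phase for the 4-nitrophenyl member. The second halogen comes with a reaction energy of -48.6 kcal/mol in electronic energy between the minima at the two ends of the path at ωB97M-V/def2-TZVP//B3LYP-D3(BJ)/def2-SVP in the gas phase for the 4-bromophenyl member. With a carbonyl carbon at that place, the ring shows a reaction energy of -50.3 kcal/mol in electronic energy between the minima at the two ends of the path at ωB97M-V/def2-TZVP//B3LYP-D3(BJ)/def2-SVP in the gas phase for the 4-(methoxycarbonyl)phenyl member. The other carbonyl-bearing ring has a reaction energy of -50.5 kcal/mol in electronic energy between the minima at the two ends of the path at ωB97M-V/def2-TZVP//B3LYP-D3(BJ)/def2-SVP in the gas phase for the 4-acetylphenyl member. The triple bond to nitrogen brings a reaction energy of -51.5 kcal/mol in electronic energy between the minima at the two ends of the path at ωB97M-V/def2-TZVP//B3LYP-D3(BJ)/def2-SVP in the gas phase for the 4-cyanophenyl member. An oxygen at the far carbon comes with a reaction energy of -45.7 kcal/mol in electronic energy between the minima at the two ends of the path at ωB97M-V/def2-TZVP//B3LYP-D3(BJ)/def2-SVP in the gas phase for the 4-methoxyphenyl member. A hydrogen there leaves a reaction energy of -47.7 kcal/mol in electronic energy between the minima at the two ends of the path at ωB97M-V/def2-TZVP//B3LYP-D3(BJ)/def2-SVP in the gas phase for the phenyl member. The ninth group, the carbon with three fluorines, shows a reaction energy of -58.5 kcal/mol in electronic energy between the minima at the two ends of the path at ωB97M-V/def2-TZVP//B3LYP-D3(BJ)/def2-SVP in the gas phase for the trifluoromethyl member.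

With these nine values in view, does the barrier go along with them? Across the series the barrier in electronic energy above the minimum at the reactant end of the path at ωB97M-V/def2-TZVP//B3LYP-D3(BJ)/def2-SVP in the gas phase goes up as the reaction energy in electronic energy between the minima at the two ends of the path at ωB97M-V/def2-TZVP//B3LYP-D3(BJ)/def2-SVP in the gas phase goes up. And how tight is the line? A line through the 9 members gives the barrier in electronic energy above the minimum at the reactant end of the path at ωB97M-V/def2-TZVP//B3LYP-D3(BJ)/def2-SVP in the gas phase a slope of 0.3 kcal/mol per kcal/mol against the reaction energy in electronic energy between the minima at the two ends of the path at ωB97M-V/def2-TZVP//B3LYP-D3(BJ)/def2-SVP in the gas phase, with r squared 0.88 and a scatter of 0.4 kcal/mol.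

A line can be put to a test by leaving one member out. What happens when the ninth group is held back from the fit and its barrier is forecast from the other eight? A line against the reaction energy in electronic energy between the minima at the two ends of the path at ωB97M-V/def2-TZVP//B3LYP-D3(BJ)/def2-SVP in the gas phase that was fitted without the trifluoromethyl member puts the barrier in electronic energy above the minimum at the reactant end of the path at ωB97M-V/def2-TZVP//B3LYP-D3(BJ)/def2-SVP in the gas phase of that member at 6.8 kcal/mol, which came out 2.1 kcal/mol too high.

What, then, are the barriers themselves? In rising order of the barrier in electronic energy above the minimum at the reactant end of the path at ωB97M-V/def2-TZVP//B3LYP-D3(BJ)/def2-SVP in the gas phase: the trifluoromethyl member, 4.7 kcal/mol; the 4-cyanophenyl member, 7.6 kcal/mol, and the 4-nitrophenyl member, 7.6 kcal/mol, and the 4-acetylphenyl member, 7.9 kcal/mol, and the 4-(methoxycarbonyl)phenyl member, 8.0 kcal/mol, and the 4-bromophenyl member, 8.0 kcal/mol, and the 4-chlorophenyl member, 8.1 kcal/mol, and the phenyl member, 8.3 kcal/mol, and the 4-methoxyphenyl member, 8.4 kcal/mol, about the same. From one end of these values to the other, the series spans a range of 3.7 kcal/mol between the lowest and the highest value of the barrier in electronic energy above the minimum at the reactant end of the path at ωB97M-V/def2-TZVP//B3LYP-D3(BJ)/def2-SVP in the gas phase in the series. On the geometries' own level the span is a separate number, and the calculation reports a range of 2.9 kcal/mol between the lowest and the highest value of the barrier in electronic energy above the minimum at the reactant end of the path at B3LYP-D3(BJ)/def2-SVP in the gas phase in the series.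

The remaining question concerns bond orders. Bond orders are Wiberg bond orders in the IAO basis, at B3LYP-D3(BJ)/def2-SVP. How far has C9-C6 come at the transition state, for the two groups that differ in having a ring on N5 or none? C9-C6 stands at 27% of its change in bond order at the transition state of the trifluoromethyl member, and C9-C6 stands at 32% of its change in bond order at the transition state of the 4-methoxyphenyl member.

Where on the path does the saddle point lie across the whole series? The transition state is early in all nine members.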